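As drawn, `C1CC1[N+:9](=[CH2:1])[O-:6]` carries a cyclopropyl ring on N9, an unsubstituted methylene end at C1 and a formally negative O6 next to the formally positive N9. Its partner `NC(=O)[CH:5]=[CH2:8]` has a primary amide group on C5 and a free methylene end at C8. In the product `NC(=O)[C@H:5]1[CH2:1][N:9](C2CC2)[O:6][CH2:8]1` a C1-C5 bond forms and an O6-C8 bond forms, so a saturated ring of five atoms closes, with the amide group on the carbon next to C1. C1-N9 drops to a single bond, and C5-C8 drops to a single bond as well. The path treated here is the exo one, with the amide carbonyl group s-trans to the reacting C5-C8 double bond.

The forecaster reasoned that two new single bonds are bought with one pi bond from each partner, so that the energy should go down strongly. It thought that the new ring and the lost delocalisation of the three-atom unit would take some of this back. The forecaster judged the pairing of O6 with C8 to be the better electronic match, and it therefore expected a barrier of middling height. The small group on N9 should, in the forecaster's view, add next to nothing to it.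

A convention is needed at this point: unless something else is named, an energy here is an electronic energy at ωB97M-V/def2-TZVP on geometries from B3LYP-D3(BJ)/def2-SVP in the gas phase, and a barrier is counted from the separated molecules. For the saddle point the calculation gives a 10.7 kcal/mol barrier in electronic energy above the separated molecules at ωB97M-V/def2-TZVP//B3LYP-D3(BJ)/def2-SVP in the gas phase. On the height of this climb, the blind forecast of 13.0 kcal/mol for the barrier in electronic energy above the separated molecules at ωB97M-V/def2-TZVP//B3LYP-D3(BJ)/def2-SVP in the gas phase lies 2.3 kcal/mol over the calculated value. The blind forecast of -36.0 kcal/mol for the reaction energy in electronic energy between the separate, relaxed molecules of the two sides at ωB97M-V/def2-TZVP//B3LYP-D3(BJ)/def2-SVP in the gas phase lies 0.1 kcal/mol under the calculated value and counts as a hit.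

The same saddle point can be quoted in other kinds of energy. With vibrational zero points included one obtains a 12.5 kcal/mol barrier in electronic energy with zero-point energy above the separated molecules at ωB97M-V/def2-TZVP//B3LYP-D3(BJ)/def2-SVP in the gas phase. The enthalpy of activation is the difference in heat content between the saddle point and the starting molecules, thermal terms included. Here it appears as an 11.8 kcal/mol barrier in enthalpy above the separated molecules at ωB97M-V/def2-TZVP//B3LYP-D3(BJ)/def2-SVP in the gas phase. The next kind is a 24.9 kcal/mol barrier in free energy (harmonic, 1 atm) above the separated molecules at ωB97M-V/def2-TZVP//B3LYP-D3(BJ)/def2-SVP in the gas phase. Another treatment of the low modes leads to a 25.7 kcal/mol barrier in free energy (low modes after Grimme, 1 atm) above the separated molecules at ωB97M-V/def2-TZVP//B3LYP-D3(BJ)/def2-SVP in the gas phase. A change of standard state then leaves a 23.8 kcal/mol barrier in free energy (low modes after Grimme, 1 M) above the separated molecules at ωB97M-V/def2-TZVP//B3LYP-D3(BJ)/def2-SVP in the gas phase.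

The level can be varied on fixed geometries: the barrier in electronic energy above the separated molecules in the gas phase, always with the saddle point and the minima on both sides as optimised at B3LYP-D3(BJ)/def2-SVP, comes to 6.4 kcal/mol at B3LYP-D3(BJ)/def2-SVP, 13.5 kcal/mol at B3LYP/6-31G(d), 7.9 kcal/mol at PBE0-D3(BJ)/def2-TZVP and 10.7 kcal/mol at ωB97M-V/def2-TZVP. Against the level of the geometry itself, going from B3LYP-D3(BJ)/def2-SVP to B3LYP/6-31G(d)//B3LYP-D3(BJ)/def2-SVP, in electronic energy in the gas phase, raises the barrier, counted from the separated molecules, by 7.1 kcal/mol. Likewise, going from B3LYP-D3(BJ)/def2-SVP to PBE0-D3(BJ)/def2-TZVP//B3LYP-D3(BJ)/def2-SVP, in electronic energy in the gas phase, raises the barrier, counted from the separated molecules, by 1.5 kcal/mol.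

The medium comes last. For the continuum description of toluene, going from the gas phase to a conductor-like polarizable continuum model of toluene at B3LYP-D3(BJ)/def2-SVP, in electronic energy, raises the barrier, counted from the separated molecules, by 1.5 kcal/mol. With acetonitrile in the same kind of model, going from the gas phase to a conductor-like polarizable continuum model of acetonitrile at B3LYP-D3(BJ)/def2-SVP, in electronic energy, raises the barrier, counted from the separated molecules, by 3.0 kcal/mol. In the other model of acetonitrile, going from the gas phase to the SMD (solvation model based on density) continuum model of acetonitrile at B3LYP-D3(BJ)/def2-SVP, in electronic energy, raises the barrier, counted from the separated molecules, by 2.0 kcal/mol.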